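Student: How does the ethyl group in `[H]/N=C(/CC)C(N)=C(N)N` get from one carbon to the other, and how high is the climb?

Start with what the drawing shows. In the labelled reactant `[H]/N=[C:7](\[C:1](N)=[C:5](N)N)[CH2:9]C`, C7 is the imine carbon: it carries a doubly bonded nitrogen with one hydrogen, the methylene carbon C9 of an ethyl group, and C1. C1 bears one amino group and is drawn with a double bond to C5. C5 bears two amino groups. In the product `C[CH2:9][C:5](N)(N)[C:1](N)=[C:7]=N`, the ethyl group sits on C5, which is now saturated, and C7 is drawn with double bonds to both C1 and nitrogen. So C9-C5 forms and C9-C7 breaks. C1-C7 rises to a double bond, and C1-C5 drops to a single bond. The reacting atoms C9, C7, C1 and C5 form a ring of four atoms at the transition state.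

What would one expect from the structures alone? A forecaster reasoned that this is a shift of a saturated alkyl group across C1, and it thought that such a migration would be electronically disfavoured. It pictured C9 passing over C1 with only weak bonding to either end, so it expected a barrier above those of ordinary pericyclic rearrangements. The forecaster thought that the amino groups on C5 would lose their conjugation once that carbon became saturated, so it expected the step to cost energy. The forecaster concluded that the transition state would therefore be late. It reasoned that the migrating carbon would have to detach before settling on C5, so that C9-C7 would change before C9-C5. The forecaster assumed that no intermediate and no separate second event would intervene, so it expected the path to run in one stage.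

Now the path itself, from the reactant end. Two conventions are needed: the level is B3LYP-D3(BJ)/def2-SVP in the gas phase and the energies are given in electronic energy, unless something else is named; a barrier is counted from the minimum at the reactant end of the path. Also, by bond order is meant the Wiberg bond order in the IAO basis, by charge the IAO charge.

Look at where C9 stands between its two partner carbons on the way up: at 24% of the stretch of the path in which the bonds change the electronic energy at B3LYP-D3(BJ)/def2-SVP in the gas phase is 72.2 kcal/mol above the minimum at the reactant end of the path, with C9-C5 at 2.42 Å (bond order 0.09), C9-C7 at 1.95 Å (0.71).

The next thing to ask is where the top of the path lies, and the transition state lies at 44% of the stretch of the path in which the bonds change. Regarding that position, the blind forecast that the transition state would be late does not hold: judged by how far the bond changes have come, the transition state is central.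

How high is the top? For the path's own level the calculation gives a barrier in electronic energy above the minimum at the reactant end of the path at B3LYP-D3(BJ)/def2-SVP in the gas phase that comes to 81.7 kcal/mol. A single-point energy on the same geometries yields a barrier in electronic energy above the minimum at the reactant end of the path at ωB97M-V/def2-TZVP//B3LYP-D3(BJ)/def2-SVP in the gas phase that comes to 84.9 kcal/mol. Set against the height, the blind forecast of 55.0 kcal/mol for the barrier in electronic energy above the minimum at the reactant end of the path at B3LYP-D3(BJ)/def2-SVP in the gas phase lies 26.7 kcal/mol under the calculated value.

Do the two bonds to C9 change one by one? The calculation locates each: C9-C7 reaches half of its change at 37% of the stretch of the path in which the bonds change, and C9-C5 reaches half of its change at 57% of that stretch. Turning to the sequence: the blind forecast that C9-C7 would change before C9-C5 along the path has the numbers leaning in its favour: they put C9-C7 ahead, though not by enough on every measure for a firm call. The forecast that the path would run in one stage holds: along the path the bonds change in one stage.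

Finally, look at C9 close to the product end of the stretch, where the ethyl group has its new neighbour: at 98% of the stretch of the path in which the bonds change the electronic energy at B3LYP-D3(BJ)/def2-SVP in the gas phase is 45.4 kcal/mol above the minimum at the reactant end of the path, with C9-C5 at 1.77 Å (bond order 0.87), C9-C7 at 2.53 Å (0.01).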